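How far can the median of a class stand in for one of its members? I want to work that through on a single rearrangement, starting from the drawings alone.

The reactant is `C=[C:8]([CH:1]=O)/[C:2](C)=[CH:7]/O` and the product is `C=[C:8]=[C:2](C)[C@@H:7](O)[CH:1]=O`. In the reactant C1 is the aldehyde carbon and it hangs on C8. C8 also carries a terminal methylene group and is bonded to C2. C2 carries a methyl group and is double-bonded to C7, the carbon with the hydroxyl group. In the product the aldehyde carbon sits on C7. So C7-C1 forms and C8-C1 breaks: the formyl group moves from one end of the C8, C2, C7 chain to the other. C2-C8 rises to a double bond, and C2-C7 drops to a single bond. C8 then holds two double bonds, one to the methylene end and one to C2, which makes the product an allene. The reacting atoms C1, C8, C2 and C7 form a ring of four atoms at the transition state.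

What do I know about relatives of this step before computing anything for it?

What makes these reactions one class: C7-C1 forms, C8-C1 breaks, and C2-C8 and C2-C7 change their bond order; one reactant molecule; the RGD1 data set, computed anew at B3LYP-D3(BJ)/def2-SVP. Nothing else is shared by rule. The numbers of the class are counted over 55 of the reactions of this class from the RGD1 data set that we have computed anew, each with a path of our own that joins its two ends.

Convention for the energies in these notes: the level is ωB97M-V/def2-TZVP//B3LYP-D3(BJ)/def2-SVP in the gas phase and the energies are given in electronic energy, unless something else is named; a barrier is counted from the minimum at the reactant end of the path.

How close does such a card come when it is tested on its own members? The test gives a mean absolute error of 13.1 kcal/mol for the card's own estimate of the barrier in electronic energy (the median of the other members), each member left out in turn. As a count, for 7% of the members the left-out estimate lies within two kcal/mol of the calculated barrier.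

Now the anchor itself. The card has a median barrier of the class of 66.0 kcal/mol in electronic energy above the minimum at the reactant end of the path. Beside it stands a median reaction energy of the class of 6.2 kcal/mol in electronic energy.

What does that give for the formyl shift above? For this case, the class card's estimate of 65.7 kcal/mol for the barrier in electronic energy above the minimum at the reactant end of the path at ωB97M-V/def2-TZVP//B3LYP-D3(BJ)/def2-SVP in the gas phase, made without this reaction, came out 0.7 kcal/mol too low.

Then the reaction's own energies. The saddle point search yields a barrier of 66.4 kcal/mol in electronic energy above the minimum at the reactant end of the path at ωB97M-V/def2-TZVP//B3LYP-D3(BJ)/def2-SVP in the gas phase. The allene product comes with a reaction energy of 15.1 kcal/mol in electronic energy between the minima at the two ends of the path at ωB97M-V/def2-TZVP//B3LYP-D3(BJ)/def2-SVP in the gas phase.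

Lengths next: where does C1 sit between its old and its new partner? Over the class, the card has a median C7-C1 length of 1.96 Å at the transition states of the class and a 90th-percentile C7-C1 length of 2.38 Å. For the other bond it has a 10th-percentile C8-C1 length of 1.76 Å. Turned into estimates, the class card's estimate of 1.98 Å for C7-C1 at the transition state, made without this reaction, came out 0.24 Å too long. Likewise, the class card's estimate of 1.96 Å for C8-C1 at the transition state, made without this reaction, came out 0.20 Å too long. In the optimised saddle point of this reaction, C7-C1 at the transition state, 1.74 Å, and C8-C1, 1.76 Å, are about the same.

How far has either bond changed there? A note on terms: by bond order is meant the Wiberg bond order in the IAO basis, at B3LYP-D3(BJ)/def2-SVP. By that count, C7-C1 is further along than C8-C1 at the transition state. As for its place on the path, the transition state is central.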